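`CC[N:8]=[N+:7]=[N-:5].CC[C:9](C)=[CH2:4]`

An ethyl group sits on N8 at the end of the azide `CC[N:8]=[N+:7]=[N-:5]`, while the alkene `CC[C:9](C)=[CH2:4]` carries a methyl and an ethyl group on C9 and two hydrogens on C4. The reaction as drawn is `CC[N:8]=[N+:7]=[N-:5].CC[C:9](C)=[CH2:4]>>CC[N:8]1[N:7]=[N:5][CH2:4][C@@:9]1(C)CC`. The step drawn here, read from left to right, is a 1,3-dipolar cycloaddition of an azide to an alkene. The azide is a chain of three nitrogens: N8 bonded to carbon, N7 in the middle with a formal plus charge, and N5 at the free end with a formal minus charge. The double bond of the alkene joins C9 to C4. N8 bonds to the substituted end of the alkene: N8-C9 forms. N5 bonds to the unsubstituted end: N5-C4 forms. These two new bonds close a five-membered ring of N8, N7, N5, C4 and C9 in the product `CC[N:8]1[N:7]=[N:5][CH2:4][C@@:9]1(C)CC`. C9-C4 drops to a single bond, and N8-N7 drops to a single bond. The product carries no formal charges. C9 now holds four different groups, N8, C4, methyl and ethyl, and the drawing fixes the configuration at that centre. A barrier is counted from the separated molecules; no structure was relaxed in a solvent model: each such model acts on the gas-phase geometries as they are; every barrier here is an electronic energy at B3LYP-D3(BJ)/def2-SVP. In the gas phase this step's barrier is 14.3 kcal/mol; in a conductor-like polarizable continuum model of toluene it is 15.0 kcal/mol: a change of +0.7 kcal/mol. In the class as counted, 759 steps, the shift of the barrier has +0.9 kcal/mol as its median and +0.4 kcal/mol to +1.6 kcal/mol as the span of eight in ten; this step is one of the counted; it lies within that span. For a further step that belongs to this class, add 0.9 kcal/mol to the value in the gas phase, and the result estimates that step's barrier in the conductor-like model of toluene; the margin that goes with the estimate is 0.7 kcal/mol, the farthest that the span runs from its median; the margin is as wide as the shift scatters in the class and says nothing of a model's accuracy; more than half of the median shift is margin here (0.7 kcal/mol of 0.9 kcal/mol): the direction carries to a further step, the size much less so. Carried out on this step, the rule gives 14.3 kcal/mol plus 0.9 kcal/mol, that is 15.2 kcal/mol; the barrier computed in the conductor-like model of toluene is 15.0 kcal/mol, so that 0.2 kcal/mol lies between the two, inside the margin; had nothing been added, 0.7 kcal/mol would lie between the two.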